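Groups first, in `C[C:9](C)=[CH2:8].N=[C:7]=[O:2]>>[H]/N=[C:7]1/[O:2][C:9](C)(C)[CH2:8]1`: C9 of `[CH2:8]=[C:9](C)C` carries two methyl groups, C8 is an unsubstituted methylene end with two hydrogens, and a double bond joins the two. In `N=[C:7]=[O:2]`, C7 stands between O2 and a nitrogen with one hydrogen on it, and C7 is double-bonded to each of them. Sorted by what happens to the bonds, this step stands with steps that start from two molecules, from a public data set, recomputed alike, in which likewise a carbon-carbon bond forms, a carbon-oxygen bond forms, a carbon-carbon double bond becomes a single bond and a carbon-oxygen double bond becomes a single bond. The sorting looks at the changing bonds and at which of them share an atom, at nothing beyond in the molecules; the members hold up to 10 non-hydrogen atoms.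

Note to self on the molecules: the alkene is isobutene, the partner is isocyanic acid. The alkene's double bond adds across the carbon-oxygen double bond of the acid, and the nitrogen end plays no direct part in the drawing of the change. The methylene end attaches to the central carbon of the acid: C8-C7 forms. The carbon with the two methyl groups attaches to oxygen: C9-O2 forms. In the same step, C9-C8 drops to a single bond and C7-O2 drops to a single bond. At the saddle point the reacting atoms form a ring of four atoms.

The product is an oxetane, a drawn ring of four atoms with an exocyclic imine on C7. C9 now bears oxygen, no hydrogen and its two methyl groups, and C7 bears O2, C8 and the imine nitrogen.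

Barriers from the separated molecules, in electronic energy, in the gas phase, on geometries optimised at B3LYP-D3(BJ)/def2-SVP. At B3LYP-D3(BJ)/def2-SVP this step's barrier is 43.0 kcal/mol, at ωB97M-V/def2-TZVP 45.7 kcal/mol: a move by +2.7 kcal/mol. Its class, 193 steps computed alike, has a median of +1.0 kcal/mol for that change, with eight of ten from -0.5 kcal/mol to +3.1 kcal/mol: this step lies inside that span. A median move of +1.0 kcal/mol is less than the scatter around it: the allowance counts for more than the median; take the barrier at B3LYP-D3(BJ)/def2-SVP of a next step computed alike and add the median of its class; the barrier at ωB97M-V/def2-TZVP should lie within 2.1 kcal/mol of that: of the steps counted, eight of ten or more bear that out. With nothing added this step's barrier at B3LYP-D3(BJ)/def2-SVP lies 2.7 kcal/mol from the one at ωB97M-V/def2-TZVP; the class's median brings it to 44.0 kcal/mol, which is 1.7 kcal/mol off: within the allowance. This step belongs to the 193 steps counted.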